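`O/[N:3]=[N:1]/[CH:5]=[CH2:7]`

I start with the ring. At the saddle point the reacting atoms N3, N1, C5 and C7 form a ring of four atoms. I read the rest off the drawn structures. The reactant is `O/[N:3]=[N:1]/[CH:5]=[CH2:7]`. It is an open chain, and its labelled atoms run N3, N1, C5, C7. N3 carries the hydroxyl group. C7 is the terminal methylene end. The product is `O[N:3]1[N:1]=[CH:5][CH2:7]1`, and there the chain ends are joined.

Now the bonds, one at a time. C7-N3 forms. That is the only new bond of the step. C5-C7 drops to a single bond. C5-N1 rises to a double bond. N3-N1 drops to a single bond. Nothing breaks outright. I commit to that: one closure, three changes of order, all in the same step.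

Next, the geometries. The saddle point and the minima on both sides were optimised at B3LYP-D3(BJ)/def2-SVP in the gas phase. The other levels are single points on those structures.

What is open? How high is the barrier of this closure? How does that number differ when the dispersion term is left out? What does the change to ωB97M-V/def2-TZVP do to it? And where does the product lie against the reactant?

I need a convention before any energy: unless something else is named, an energy here is an electronic energy at B3LYP-D3(BJ)/def2-SVP in the gas phase, and a barrier is counted from the minimum at the reactant end of the path.

Shifts come before barriers. I take the dispersion term to begin with: at B3LYP-D3(BJ)/def2-SVP, in electronic energy, the D3(BJ) dispersion term moves the barrier, counted from the minimum at the reactant end of the path, by 0.1 kcal/mol, which counts as about the same. Then the other level: going from B3LYP-D3(BJ)/def2-SVP to ωB97M-V/def2-TZVP//B3LYP-D3(BJ)/def2-SVP, in electronic energy in the gas phase, moves the barrier, counted from the minimum at the reactant end of the path, by 0.4 kcal/mol, which counts as about the same.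

Now the barriers themselves, in that order of levels: with the saddle point and the minima on both sides kept as optimised at B3LYP-D3(BJ)/def2-SVP, the barrier in electronic energy above the minimum at the reactant end of the path in the gas phase comes to 39.5 kcal/mol at B3LYP-D3(BJ)/def2-SVP, 39.6 kcal/mol at B3LYP/def2-SVP and 39.9 kcal/mol at ωB97M-V/def2-TZVP.

The reaction energies get their own turn. For the geometry's own level the calculation finds a reaction energy of 22.7 kcal/mol in electronic energy between the minima at the two ends of the path at B3LYP-D3(BJ)/def2-SVP in the gas phase. With the dispersion term left out, the single points give a reaction energy of 22.9 kcal/mol in electronic energy between the minima at the two ends of the path at B3LYP/def2-SVP//B3LYP-D3(BJ)/def2-SVP in the gas phase. The remaining single points yield a reaction energy of 18.8 kcal/mol in electronic energy between the minima at the two ends of the path at ωB97M-V/def2-TZVP//B3LYP-D3(BJ)/def2-SVP in the gas phase.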